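Student: Which way round does the ring close when `[O-][N+]#CBr` meets `C=CCOC`, and how high is the barrier each way?

Tutor: Start with the drawings, before any energy. In `Br[C:3]#[N+:1][O-:9]` the bromine sits on C3, C3 is joined to N1, and N1 carries O9, an oxygen with no other substituent. In `COC[CH:4]=[CH2:8]` the methoxymethyl group sits on C4, and C8, the other carbon of the double bond, carries only hydrogens. That gives the dipole two ends, C3 and O9, and the alkene two carbons, C4 and C8, one with a group and one bare.

Two pairings are open. On one path, the substituted carbon at carbon, C3-C4 forms and O9-C8 forms, as in `Br[C:3]#[N+:1][O-:9].COC[CH:4]=[CH2:8]>>COC[C@H:4]1[C:3](Br)=[N:1][O:9][CH2:8]1`. On the other, the substituted carbon at oxygen, C3-C8 forms and O9-C4 forms, as in `Br[C:3]#[N+:1][O-:9].COC[CH:4]=[CH2:8]>>COC[C@H:4]1[O:9][N:1]=[C:3](Br)[CH2:8]1`. As drawn, C4-C8 drops to a single bond on both paths, and the triple bond C3-N1 becomes a double bond. Both products are five-membered rings with the nitrogen and the oxygen side by side. In `COC[C@@H]1CON=C1Br` the carbon with the methoxymethyl group is bonded to the carbon with the bromine, and the two groups stand on neighbouring ring atoms. In `COC[C@@H]1CC(Br)=NO1` that carbon is bonded to the ring oxygen, with a ring methylene between it and the carbon with the bromine.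

What would one expect from these drawings alone? The forecaster reasoned that C4 and its group would sit more comfortably beside the bare O9 than beside C3 with its bromine. It also reasoned that C3 would act as the electrophilic end and would attach to C8. Positive character would then develop on C4, and the forecaster thought that the group would stabilize that position better than a hydrogen. The forecaster expected that the path joining C3 to C8 and O9 to C4 would have the lower barrier.

Unless something else is named, an energy here is an electronic energy at ωB97M-V/def2-TZVP on geometries from B3LYP-D3(BJ)/def2-SVP in the gas phase, and a barrier is counted from the separated molecules. The blind forecast that the substituted carbon at oxygen path would have the lower barrier does not hold: the barrier in electronic energy above the separated molecules at ωB97M-V/def2-TZVP//B3LYP-D3(BJ)/def2-SVP in the gas phase on the substituted carbon at carbon path, 10.7 kcal/mol, and that on the substituted carbon at oxygen path, 9.9 kcal/mol, are about the same.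

Now walk each path to its transition state. In both, the reacting atoms C3, N1, O9, C4 and C8 form a ring of five atoms. Bond orders are Wiberg bond orders in the IAO basis and charges are IAO charges, at B3LYP-D3(BJ)/def2-SVP. Take the path that joins C3 to C4 and O9 to C8: its saddle point has C3-C4 at 2.28 Å and O9-C8 at 2.32 Å at the transition state of the substituted carbon at carbon path. Now the other pairing, with C3 meeting C8 and O9 meeting C4: its saddle point shows C3-C8 at 2.28 Å and O9-C4 at 2.43 Å at the transition state of the substituted carbon at oxygen path. Each of these four distances belongs to a pair of atoms that the product joins by a bond. The transition state is early in both paths.

With both paths followed to the top, put their barriers next to each other. The barrier in electronic energy above the separated molecules at ωB97M-V/def2-TZVP//B3LYP-D3(BJ)/def2-SVP in the gas phase of the substituted carbon at oxygen path and that of the substituted carbon at carbon path lie 0.8 kcal/mol apart, which counts as about the same. The substituted carbon at oxygen path and the substituted carbon at carbon path lie too close to name a winner.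

What differs between the two saddle points? Look at the alkene carbons, where the pairings part ways. On the path with C3 meeting C4, the calculation finds a charge of -0.14 e on C4 at the transition state of the substituted carbon at carbon path and a charge of -0.25 e on C8. On the path with C3 meeting C8, the optimised structure has a charge of -0.11 e on C4 at the transition state of the substituted carbon at oxygen path and a charge of -0.30 e on C8. At the two ends of the dipole, the two paths are about the same in the charge on C3 and the charge on O9, all at the transition state.

Past the transition states lie the two products. Comparing them, the reaction energy in electronic energy between the separate, relaxed molecules of the two sides at ωB97M-V/def2-TZVP//B3LYP-D3(BJ)/def2-SVP in the gas phase on the substituted carbon at carbon path, -58.4 kcal/mol, is higher than that on the substituted carbon at oxygen path, -60.7 kcal/mol. Last, the same pair of barriers on the geometry's own method: the barrier in electronic energy above the separated molecules at B3LYP-D3(BJ)/def2-SVP in the gas phase on the substituted carbon at carbon path, 5.9 kcal/mol, and that on the substituted carbon at oxygen path, 5.2 kcal/mol, are about the same.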